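`O=[N+]([O-])c1cccc(-c2cccc(-[c:5]3[o:6][c:3](=O)[s:8][n:1]3)c2)c1`

An aryl group on C5 and an exocyclic carbonyl oxygen on C3 are the two substituents of the heterocycle in `O=[N+]([O-])c1cccc(-c2cccc(-[c:5]3[o:6][c:3](=O)[s:8][n:1]3)c2)c1>>O=[C:3]=[O:6].O=[N+]([O-])c1cccc(-c2cccc([C:5]#[N+:1][S-:8])c2)c1`. As drawn, from left to right, this step is a loss of carbon dioxide from a 1,3,4-oxathiazol-2-one to a nitrile sulfide. The heterocycle of `O=[c:3]1[o:6][c:5](-c2cccc(-c3cccc([N+](=O)[O-])c3)c2)[n:1][s:8]1` is a ring of five atoms, running from C5 through O6, C3, S8 and N1 and back to C5. C5 is drawn with a double bond to N1 inside the ring and a single bond to O6. C3 stands between O6 and S8 and carries the carbonyl oxygen. S8 is bonded to N1 and bears no substituent of its own, and N1 bears none either. The aryl group on C5 is a benzene ring bearing, meta to C5, a second benzene ring. That outer ring carries a nitro group, meta to the link between the two rings, and the nitro group bears the only formal charges of the reactant. Neither benzene ring has a bond that changes in this step. Two bonds break, C5-O6 and S8-C3, and both lie in the heterocycle, so the ring comes apart into two molecules. C3-O6 rises to a double bond, and C5-N1 rises to a triple bond. One new molecule is carbon dioxide, `O=[C:3]=[O:6]`, with C3 bearing double bonds to two oxygen atoms, O6 being one of them. The other is `O=[N+]([O-])c1cccc(-c2cccc([C:5]#[N+:1][S-:8])c2)c1`, where C5 still bears the aryl group, N1 has a positive formal charge, and S8 is a terminal atom with a negative formal charge. The geometries come from B3LYP-D3(BJ)/def2-SVP; the barriers, electronic energies in the gas phase, count from the reactant at its lowest located minimum. This step's barrier reads 40.5 kcal/mol at M06-2X/def2-TZVP and 41.6 kcal/mol at ωB97M-V/def2-TZVP, a move by +1.1 kcal/mol. The 170 steps of its class computed alike show +1.1 kcal/mol in the median for that change, eight of ten between +0.7 kcal/mol and +1.2 kcal/mol: this step lies inside that span. The barrier at M06-2X/def2-TZVP with the class's median added came within 0.4 kcal/mol of the barrier at ωB97M-V/def2-TZVP in eight of ten or more of these steps: allow for as much on a next step of the class. For this step the sum is 41.6 kcal/mol and the barrier at ωB97M-V/def2-TZVP 41.6 kcal/mol: 0.0 kcal/mol apart, within the allowance; taken as it is, the barrier at M06-2X/def2-TZVP misses that at ωB97M-V/def2-TZVP by 1.1 kcal/mol; this step is itself among the 170 steps counted.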